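Let us start with what you can read straight off the two drawings. The one partner is `[CH:6]#[N+:4][O-:2]`: three heavy atoms in a row, a carbon C6 that carries one hydrogen, a nitrogen N4 with a formal positive charge, and an oxygen O2 with a formal negative charge. The other partner is `COC(=O)[C:9](SC)=[CH2:1]`, an alkene. Its two ends are unlike. C1 is a plain methylene end. C9 carries two groups, a methylthio group and a methyl ester group, and has no hydrogen at all.

Now look at the product, `COC(=O)[C@@:9]1(SC)[O:2][N:4]=[CH:6][CH2:1]1`. What has been made? A ring of five atoms as drawn, running O2, N4, C6, C1, C9. Two bonds are new. C6-C1 forms, and it joins the carbon end of the three-atom partner to the methylene end of the alkene. O2-C9 forms, and it joins the oxygen end to the carbon that bears the sulfur and ester groups. C9 thereby becomes a carbon with four different neighbours. Inside the partners, C1-C9 drops to a single bond, and the triple bond drawn between C6 and N4 is drawn double in the product.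

That leaves you with three questions. Where on the way does the transition state lie? How high is it? And do the two new bonds change side by side, or one after the other?

Before any number, two conventions. For the energies, the level is B3LYP-D3(BJ)/def2-SVP in the gas phase and the energies are given in electronic energy, unless something else is named; a barrier is counted from the complex of the two partners. For the bonding, bond orders are Wiberg bond orders in the IAO basis.

Begin at the reactant end of the path and look at the two gaps that have to close, the one at the methylene end and the one at the substituted end. The calculation finds that at 3% of the stretch of the path in which the bonds change the electronic energy at B3LYP-D3(BJ)/def2-SVP in the gas phase is 6.3 kcal/mol above the complex of the two partners, with C6-C1 at 2.49 Å (bond order 0.09), O2-C9 at 2.80 Å (0.04).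

Where is the top? In the computed path the transition state lies at 22% of the stretch of the path in which the bonds change. The reacting atoms form a ring of five atoms there. How high is that? The path itself has a barrier in electronic energy above the complex of the two partners at B3LYP-D3(BJ)/def2-SVP in the gas phase that comes to 10.0 kcal/mol. With the same geometries, the second method yields a barrier in electronic energy above the complex of the two partners at ωB97M-V/def2-TZVP//B3LYP-D3(BJ)/def2-SVP in the gas phase that comes to 14.5 kcal/mol.

Now go past the top, toward the middle of the stretch, and look again at the same two contacts. Compare for yourself the two lengths and the two bond orders with those you saw at the reactant end. Here at 51% of the stretch of the path in which the bonds change the electronic energy at B3LYP-D3(BJ)/def2-SVP in the gas phase is 4.2 kcal/mol below the complex of the two partners, with C6-C1 at 1.61 Å (bond order 0.86), O2-C9 at 2.44 Å (0.32).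

You still have the third question open, the one about sequence. What does the whole path say about the two new bonds? As for their order, along the path C6-C1 changes before O2-C9.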